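Which groups sit on or next to the reacting atoms, and what may be said from the drawing alone? The reaction as drawn for the methyl member is `FC(F)[C:7]([CH:10]=[C:8]=[O:3])=[O:9].C[C:2]#[CH:4]>>C[c:2]1[o:9][c:7](C(F)F)[cH:10][c:8](=[O:3])[cH:4]1`. On one side stands the ketene carbon C8, joined through C10 to C7, and C7 bears the carbonyl oxygen O9 and the difluoromethyl group. On the other side stands an alkyne with a hydrogen on C4 and one group on C2. That group is the only change: a methyl group in the methyl member, a methoxy group in the methoxy member, whose alkyne is `CO[C:2]#[CH:4]`. It sits directly on a reacting atom, for C2 gains a bond to O9. The other alkyne carbon, C4, gains a bond to C8.

From these structures one would expect C4 to push electrons toward C8 and positive character to build at C2 for O9 to capture. The forecaster reasoned that the oxygen lone pair of the methoxy group should stabilise that charge on C2. It thought that the methyl group should donate only weakly and should offer no lone pair. The forecaster concluded that the methoxy member would have the lower barrier and guessed a size for the gap.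

The level is ωB97M-V/def2-TZVP//B3LYP-D3(BJ)/def2-SVP in the gas phase and the energies are given in electronic energy, unless something else is named; a barrier is counted from the separated molecules. Turning to the two barriers, the blind forecast that the methoxy member would have the lower barrier holds: the barrier in electronic energy above the separated molecules at ωB97M-V/def2-TZVP//B3LYP-D3(BJ)/def2-SVP in the gas phase for the methoxy member, 8.3 kcal/mol, is lower than that for the methyl member, 18.5 kcal/mol. The blind forecast of 7.0 kcal/mol for the gap by which the methoxy member would lie below the other, both barriers taken in electronic energy above the separated molecules at ωB97M-V/def2-TZVP//B3LYP-D3(BJ)/def2-SVP in the gas phase, came out 3.2 kcal/mol too small. In the calculation, the barrier in electronic energy above the separated molecules at ωB97M-V/def2-TZVP//B3LYP-D3(BJ)/def2-SVP in the gas phase of the methoxy member lies 10.2 kcal/mol below that of the methyl member.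

What has to be known next is how the bonds stand at the saddle point. The group stands on C2. The bond to ask about next is O9-C2. How long is it there? O9-C2 at the transition state of the methyl member, 2.36 Å, is shorter than that bond at the transition state of the methoxy member, 2.68 Å. And the bond at the neighbouring alkyne carbon? C8-C4 at the transition state of the methoxy member, 2.14 Å, is longer than that bond at the transition state of the methyl member, 1.98 Å. Distances alone give no measure of bonding, and a measure has to be named: the bond orders are of Wiberg's kind, in the IAO basis, at B3LYP-D3(BJ)/def2-SVP. How far have the two forming bonds come? The mean share of their change in bond order that the two forming bonds have made at the transition state of the methoxy member, 14%, is smaller than that at the transition state of the methyl member, 24%. Which of them is further along in each member? At the transition state of the methyl member, C8-C4 is further along than O9-C2, and at the transition state of the methoxy member, O9-C2 is less advanced than C8-C4. How evenly do they change? The synchronicity at the transition state of the methyl member, 0.44, is larger than that at the transition state of the methoxy member, 0.14. Where on the path does the saddle point lie? The transition state is early in both members. And where does the step end? The reaction energy in electronic energy between the separate, relaxed molecules of the two sides at ωB97M-V/def2-TZVP//B3LYP-D3(BJ)/def2-SVP in the gas phase for the methoxy member, -69.0 kcal/mol, is lower than that for the methyl member, -57.8 kcal/mol.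

Does the C8-C4 distance at the transition state go along with the barrier?

In this pair the lower barrier in electronic energy above the separated molecules at ωB97M-V/def2-TZVP//B3LYP-D3(BJ)/def2-SVP in the gas phase goes with the longer C8-C4 distance at the transition state.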